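`CC(C)[C@@:3](C)([CH3:7])[N+:2](C)(C)[O-:9]`

H7-O9 forms, C7-H7 breaks and C3-N2 breaks in this reaction: `CC(C)[C@@:3](C)([CH3:7])[N+:2](C)(C)[O-:9]>>CC(C)[C:3](C)=[CH2:7].C[N:2](C)[OH:9]`. The step drawn here, read from left to right, is a Cope elimination. The reactant is an amine oxide. N2 carries a formal positive charge and has four bonds: to O9, to two methyl groups and to C3. O9 carries a formal negative charge and is bonded to N2 alone. Besides N2, C3 bears three carbon groups: an isopropyl group, a methyl group, and C7, a second methyl group, which holds H7. H7 passes from C7 to O9, and C7-C3 rises to a double bond. One product is the alkene `[CH2:7]=[C:3](C)C(C)C`, in which C7 is the methylene end and C3 bears the isopropyl group and a methyl group. The other product is the hydroxylamine `C[N:2](C)[OH:9]`, with no formal charge on N2 or O9, and with O9 bonded to N2 and the former H7. A barrier is counted from the reactant at its lowest located minimum; the level is B3LYP-D3(BJ)/def2-SVP throughout, and the kind of energy is electronic; the structures are the gas-phase ones throughout, and a solvent model is laid on them in single-point calculations. The barrier of this step is 14.2 kcal/mol in the gas phase, 16.0 kcal/mol in a conductor-like polarizable continuum model of toluene; the shift with the change of medium is +1.8 kcal/mol. Taking the 73 counted steps of the class together, the barrier shifts by a median of +2.4 kcal/mol, in eight of ten steps by +1.4 kcal/mol to +3.0 kcal/mol; this step belongs to those counted and lies within that span. When a further step of the class is taken up, to get the barrier in the conductor-like model of toluene, add 2.4 kcal/mol to the one in the gas phase, plus or minus 1.0 kcal/mol (so far does the span reach from its median); such a margin leaves the continuum model's own error aside. This step's barrier by the rule is 14.2 kcal/mol plus 2.4 kcal/mol, which is 16.6 kcal/mol; in the conductor-like model of toluene the calculation finds 16.0 kcal/mol; the two lie 0.6 kcal/mol apart, inside the margin; without the 2.4 kcal/mol of the rule the gap is 1.8 kcal/mol. On the same geometries the more reliable ωB97M-V/def2-TZVP gives this step a gas-phase barrier of 23.4 kcal/mol.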